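`COC(=O)[C:3]1=[CH:8][C@H:4]2[C@H](NC(C)=O)C[C@@H:2]1[O:1][C:6]2=O`

C4-C6 and C2-O1 are the bonds at stake in `COC(=O)[C:3]1=[CH:8][C@H:4]2[C@H](NC(C)=O)C[C@@H:2]1[O:1][C:6]2=O>>COC(=O)[C:3]1=[CH:2]C[C@@H](NC(C)=O)[CH:4]=[CH:8]1.O=[C:6]=[O:1]`. The reactant is a lactone built on a six-membered carbon ring, which runs through C3, C8, C4, a carbon bearing the acetamido group, a methylene carbon and C2. The methyl ester group sits on C3, which is a neighbour of C2 and is joined to C8 by a double bond. The carbon with the acetamido group is a direct neighbour of C4. C2 and C4 each bear one hydrogen, and a chain of two atoms links them across the ring: C2 holds O1, O1 is bonded to C6, and C6 is bonded to C4. C6 is a carbonyl carbon, with a second oxygen doubly bonded to it. In the reaction, C4-C6 breaks and C2-O1 breaks, and C6 departs with O1 and its carbonyl oxygen as a molecule of carbon dioxide, in which O1-C6 rises to a double bond. In the carbon ring, C4-C8 rises to a double bond, C3-C2 rises to a double bond, and C8-C3 drops to a single bond. C2 and C4 now each bear one hydrogen beside their two ring neighbours.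

Of this reaction's class 57 reactions are computed by us and summarised on a card (the numbers of one class's reactions, counted together); each is, as drawn, a retro-Diels-Alder loss of carbon dioxide from the bicyclic adduct of a 2-pyrone and an alkene; they all start from the adduct of 2-pyrone, methyl 2-pyrone-3-carboxylate or methyl 2-pyrone-5-carboxylate, and a monosubstituted alkene. All energies here are electronic, at ωB97M-V/def2-TZVP//B3LYP-D3(BJ)/def2-SVP in the gas phase, and a barrier is measured from the minimum at the reactant end of the path. 38.5 kcal/mol is the card's median barrier, and 35.9 kcal/mol to 39.8 kcal/mol holds eight of ten of its barriers. Estimating each member by the median of all the others gives a mean absolute error of 1.1 kcal/mol, and 81% of the members come out within two kcal/mol. The estimate for this reaction is 38.5 kcal/mol: the median of the members beside it. The barrier that the calculation finds for this reaction is 35.9 kcal/mol. This barrier lies at the lower edge of the span in which eight of ten of the card's barriers lie, within 0.1 kcal/mol of that end. Estimate and calculation lie 2.6 kcal/mol apart, the estimate too high; on the mean the card errs by 1.1 kcal/mol, so this miss is the larger. At the saddle point, C4-C6 measures 1.79 Å to 1.84 Å in eight of ten of the card's reactions, 1.83 Å by the card's estimate and 1.80 Å in the calculation; C2-O1 measures 2.12 Å to 2.19 Å in eight of ten of the card's reactions, 2.14 Å by the card's estimate and 2.18 Å in the calculation.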